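The path starts from the two molecules on the left of `CCC/[C:3](C)=[S+:2]/[O-:6].c1coc([C:5]#[CH:4])n1>>CCC[C@@:3]1(C)[S:2][O:6][CH:4]=[C:5]1c1ncco1`. The step drawn here, read from left to right, is a 1,3-dipolar cycloaddition of a sulfine (a thiocarbonyl oxide) to an alkyne.

In the sulfine, C3 carries a methyl group and a propyl group and is doubly bonded to S2. S2 bears the positive formal charge and is singly bonded to O6, which bears the negative one. The three atoms C3, S2 and O6 thus form a chain with a carbon at one end and an oxygen at the other. In the alkyne, C5 and C4 are joined by a triple bond. C4 carries a hydrogen, and C5 carries a five-membered ring holding one oxygen and one nitrogen, attached through the ring carbon that stands between those two atoms.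

The right-hand side shows what must happen to these atoms. Two bonds form, C3-C5 and O6-C4, so the two ends of the chain are tied to the two alkyne carbons. The drawn molecule on the right has a new five-membered ring, with C3, S2, O6, C4 and C5 in that order around it. C3-S2 drops to a single bond, C5-C4 goes from a triple to a double bond, and the formal charges of the left-hand side are gone. C3 keeps its methyl and propyl groups, C4 its hydrogen and C5 its ring.

Three questions are open. How high is the barrier? Where on the path does the transition state lie? Do the two new bonds change together or one after the other?

Barriers are counted from the complex of the two partners; unless something else is named they are given in electronic energy, in the gas phase, at B3LYP-D3(BJ)/def2-SVP. By bond order is meant the Wiberg bond order in the IAO basis. The atoms to watch are the two pairs that must join, C3 with C5 and O6 with C4. 26% into the stretch of the path in which the bonds change, the electronic energy at B3LYP-D3(BJ)/def2-SVP in the gas phase stands at 17.3 kcal/mol above the complex of the two partners; C3-C5 is 2.57 Å long (bond order 0.14), O6-C4 is 2.05 Å long (0.27).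

Next comes the transition state. The transition state lies at 36% of the stretch of the path in which the bonds change. This saddle point carries an 18.7 kcal/mol barrier in electronic energy above the complex of the two partners at B3LYP-D3(BJ)/def2-SVP in the gas phase. Beside it stands a 26.2 kcal/mol barrier in electronic energy above the complex of the two partners at ωB97M-V/def2-TZVP//B3LYP-D3(BJ)/def2-SVP in the gas phase. Judged by how far the bond changes have come, the transition state is early.

Now to the two new bonds, taken one by one. O6-C4 reaches half of its change at 44% of the stretch of the path in which the bonds change, and C3-C5 reaches half of its change at 55% of that stretch. As for the energy profile, the path runs in one stage.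

A second look at the same two atom pairs comes on the product side of the transition state. 76% into the stretch of the path in which the bonds change, the electronic energy at B3LYP-D3(BJ)/def2-SVP in the gas phase stands at 14.1 kcal/mol below the complex of the two partners; C3-C5 is 2.01 Å long (bond order 0.74), O6-C4 is 1.42 Å long (1.02). At 76% of that stretch the path is not yet at its end: the energy there lies 41.8 kcal/mol above the minimum at the product end of the path. For the step as drawn, the calculation gives a reaction energy of -55.9 kcal/mol in electronic energy between the minima at the two ends of the path at B3LYP-D3(BJ)/def2-SVP in the gas phase. A basis as small as def2-SVP describes oxidised sulfur poorly. B3LYP-D3(BJ)/def2-SVP puts this step's reaction energy too low: on the same geometries ωB97M-V/def2-TZVP gives -47.0 kcal/mol.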